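Before any number is trusted, it is worth asking what the drawings alone settle. The first partner is `C/[N+:2]([CH2-:1])=[CH:7]/C#N`. Its reacting ends are C1, a methylene carbon drawn with a negative formal charge, and C7, a carbon that bears one hydrogen and the cyano group. Between them stands N2, drawn with a positive formal charge and carrying a methyl group. The second partner is `CS[C:5]#[CH:6]`. Here C5 carries the methylthio group, and C6 is the end of the triple bond that bears a hydrogen.

The product is `CS[C:5]1=[CH:6][CH2:1][N:2](C)[C@@H:7]1C#N`. Reading it against the partners, C7-C5 forms and C1-C6 forms, so a ring closes. The drawn ring has five members, one of them nitrogen. C5-C6 drops to a double bond, and N2-C7 drops to a single bond. In the product the cyano-bearing carbon is joined to the carbon with the methylthio group, and the methylene carbon is joined to the former alkyne end.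

What do the drawings leave open? How high is the climb? Where on the path does the transition state lie? Does the path run in one stage or in several? And how far along the path does each of the two new bonds reach the middle of its change? Each of these needs a computed number.

Two conventions have to be fixed, or the numbers mean nothing. For the bonds, by bond order is meant the Wiberg bond order in the IAO basis. For the energies, energies are given in electronic energy at B3LYP-D3(BJ)/def2-SVP in the gas phase, unless something else is named, and a barrier is counted from the complex of the two partners.

The place to start is the reactant end, with an eye on the two gaps between the partners and on the energy. There, 2% into the stretch of the path in which the bonds change, the electronic energy at B3LYP-D3(BJ)/def2-SVP in the gas phase stands at 2.4 kcal/mol above the complex of the two partners; C7-C5 is 2.82 Å long (bond order 0.06), C1-C6 is 2.67 Å long (0.09).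

Next, where does the top of the path stand? In the calculation, the transition state comes at 25% of the stretch of the path in which the bonds change. Judged by how far the bond changes have come, the transition state is early.

Is there a second hump or a resting place beyond it? According to the computed profile, the path has a single stage.

Now to the two new bonds, each taken by itself. For the bond at the cyano-bearing carbon, C7-C5 is half changed at 57% of the stretch of the path in which the bonds change. For the bond at the methylene carbon, C1-C6 is half changed at 42% of that stretch.

What does the molecule look like toward the product end? The things to check are again the two distances, their bond orders and the energy relative to the start. On that side, 76% into the stretch of the path in which the bonds change, the electronic energy at B3LYP-D3(BJ)/def2-SVP in the gas phase stands at 32.1 kcal/mol below the complex of the two partners; C7-C5 is 2.01 Å long (bond order 0.69), C1-C6 is 1.61 Å long (0.93).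

The remaining question is the height of the climb, and whether one method alone is to be believed. The path itself has a barrier in electronic energy above the complex of the two partners at B3LYP-D3(BJ)/def2-SVP in the gas phase that comes to 4.6 kcal/mol. Energies recomputed on the same geometries yield a barrier in electronic energy above the complex of the two partners at ωB97M-V/def2-TZVP//B3LYP-D3(BJ)/def2-SVP in the gas phase that comes to 5.8 kcal/mol.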